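`[cH:3]1[cH:1][n:7][n:6][cH:9][n:8]1.CC(=O)N[C:5](C)=[CH2:2]>>CC(=O)N[C@@:5]1(C)[C@H:9]2[N:6]=[N:7][C@H:1]([CH:3]=[N:8]2)[CH2:2]1`

`[cH:3]1[cH:1][n:7][n:6][cH:9][n:8]1.CC(=O)[C:5](C)=[CH2:2]>>CC(=O)[C@:5]1(C)[C@@H:9]2[N:6]=[N:7][C@@H:1]([CH:3]=[N:8]2)[CH2:2]1`

The pair shown is made of two reactions of a single class: each time, from left to right as drawn, a Diels-Alder reaction of an azine with an alkene or allene.

The acetamido member and the acetyl member start from the same azine, a six-membered ring with three nitrogens, and both join an alkene to it at the same two ring carbons. In the ring, C1 stands between C3 and N7, and C9 stands between N6 and N8. The left-hand side of each reaction is that ring plus a separate alkene, with a terminal methylene C2 double-bonded to C5, and C5 also carries a methyl group. The right-hand side is one bridged molecule: C1 and C9 are the bridgeheads, linked through N7 and N6, through C3 and N8, and through C2 and C5. Two bonds form, C1-C2 and C9-C5. C2-C5 drops to a single bond, and so do C1-N7, N6-C9, C9-N8 and C3-C1, while N7-N6 and C3-N8 rise to double bonds. The one change of group is on C5. In the acetamido member C5 bears an acetamido group, joined through its nitrogen; in the acetyl member it bears an acetyl group, joined through its carbonyl carbon. On the left-hand side that group sits on an alkene carbon, on the right-hand side on a ring carbon, and on both sides directly on an atom whose bonds change.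

Two reaction energies within 1.0 kcal/mol of each other are too close to call; otherwise the more negative one is named as the lower; reactants and products keep their gas-phase structures, and the solvent model is applied to these in a single-point calculation; right-hand side less left-hand side, taken between the separate, relaxed molecules of the two sides: that is either member's reaction energy; what is compared throughout is the electronic reaction energy at B3LYP-D3(BJ)/def2-SVP.

In the gas phase the reaction energy of the acetamido member is -11.8 kcal/mol and that of the acetyl member -12.2 kcal/mol: too close to call, the difference being 0.4 kcal/mol.

For the reaction energy in a conductor-like polarizable continuum model of acetonitrile the calculation returns -9.3 kcal/mol for the acetamido member and -10.4 kcal/mol for the acetyl member: a difference of 1.1 kcal/mol, and the acetyl member lies lower.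

The difference, the acetyl member's reaction energy less the acetamido member's, is itself a reaction energy: that of a formal exchange, the acetyl member's reaction run forwards and the acetamido member's run backwards.

From the gas phase to the conductor-like model of acetonitrile, +2.5 kcal/mol is the shift of the acetamido member's reaction energy and +1.8 kcal/mol that of the acetyl member's; the difference was -0.4 kcal/mol and becomes -1.1 kcal/mol: a change of 0.7 kcal/mol.

For this class the count runs over 319 pairs, which draw on 277 reactions: a pair's difference changes by a median of 0.7 kcal/mol, against 1.5 kcal/mol for a reaction energy alone, both as sizes; in eight pairs out of ten the change is 1.3 kcal/mol or less; of 233 pairs with a lower member in the gas phase, that member is still the lower in the conductor-like model of acetonitrile in 207, the other one in none, and the call is too close in 26; this pair is one of the pairs counted for the class.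

If a pair is a new one of this class, no correction is applied: the difference in the gas phase is taken over in the conductor-like model of acetonitrile, and eight times out of ten that misses by 1.3 kcal/mol or less; the ranking is kept in 207 of 233 ranked pairs; a difference changes by 0.7 kcal/mol in the median, a reaction energy on its own shifts by 1.5 kcal/mol: at least twice as much; whether the continuum model is right in itself, these counts do not say.

This pair's own difference changes by 0.7 kcal/mol between the two settings, within the rule's 1.3 kcal/mol; the call is too close in the gas phase; in the conductor-like model of acetonitrile the lower reaction energy belongs to the acetyl member.

How often such an estimate holds was counted on some computed cases of the class; for further cases it may hold less often.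

The gas-phase reaction energies are better taken from ωB97M-V/def2-TZVP, which on the same geometries gives -17.3 kcal/mol for the acetamido member and -16.3 kcal/mol for the acetyl member. In acetonitrile, by the same solvent shifts as above, they become -14.8 kcal/mol for the acetamido member and -14.5 kcal/mol for the acetyl member, so there the two reaction energies are too close to rank.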